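The forecaster saw the two structures, the bonds that change, the level and the medium. It saw no number of the calculation: no energy, no length, no bond order. What can be read from the drawing alone? The step as drawn is `CC(C)C/[C:3](=[N:2]\C)[CH:5]=[C:1](C)[CH3:4]>>CC(C)C/[C:3]([NH:2]C)=[CH:5]/[C:1](C)=[CH2:4]`.

As drawn, from left to right, this step is a [1,5] sigmatropic shift of hydrogen from a methyl group, cis to the imine carbon and facing the lone pair of nitrogen, to the nitrogen of a 1-azadiene, giving a dienamine.

C4 is a methyl carbon on C1. C1 is doubly bonded to C5, C5 singly to C3, and C3 doubly to N2, which carries a methyl group of its own. An isobutyl group stands on C3. H4 therefore has to travel from one end of a five-atom chain to the other: H4-C4 breaks and H4-N2 forms. In the drawn product, C4-C1 and C5-C3 rise to double bonds, while C1-C5 and C3-N2 drop to single bonds.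

What has to be known next is how the step runs and what it costs, and here the drawing ends and expectation begins. The forecaster reasoned that the double bonds would relocate in concert as the hydrogen crossed. It judged that the new carbon-carbon double bond would roughly compensate for the lost carbon-nitrogen double bond. It expected a step close to thermoneutral, and that balance should place the transition state in the centre, neither clearly early nor clearly late. The forecaster argued that the ring would be poorly shaped for a linear transfer of hydrogen. It thought that reorganising bonds over five heavy atoms would demand distortion. Nitrogen should be a better hydrogen acceptor than carbon, and the isobutyl and methyl groups should offer only mild stabilisation. It concluded with one figure for the barrier. The forecaster pictured H4-C4 stretched at the transition state. It expected H4-N2 to be the shorter of the two, since nitrogen should have the shorter equilibrium bond to hydrogen. The transfer should be nearly symmetric.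

How high is the climb? Any answer needs its terms: here the level is B3LYP-D3(BJ)/def2-SVP in the gas phase, energies are told in electronic energy with zero-point energy and a barrier is measured from the reactant at its lowest located minimum, save where something else is named. How far does the height move from one method to another? One value is a 24.2 kcal/mol barrier at M06-2X/def2-TZVP//B3LYP-D3(BJ)/def2-SVP in the gas phase, in electronic energy with zero-point energy, above the reactant at its lowest located minimum. Next comes a 24.8 kcal/mol barrier at B3LYP-D3(BJ)/6-31G(d)//B3LYP-D3(BJ)/def2-SVP in the gas phase, in electronic energy with zero-point energy, above the reactant at its lowest located minimum. Then there is a 26.2 kcal/mol barrier at M06-2X/6-31G(d)//B3LYP-D3(BJ)/def2-SVP in the gas phase, in electronic energy with zero-point energy, above the reactant at its lowest located minimum. Against these stands a 21.1 kcal/mol barrier at B3LYP-D3(BJ)/def2-SVP in the gas phase, in electronic energy with zero-point energy, above the reactant at its lowest located minimum. The blind forecast of 33.0 kcal/mol for the barrier in electronic energy with zero-point energy above the reactant at its lowest located minimum at B3LYP-D3(BJ)/def2-SVP in the gas phase came out 11.9 kcal/mol too high.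

Does the surrounding medium shift it? Going from the gas phase to the SMD (solvation model based on density) continuum model of acetonitrile at B3LYP-D3(BJ)/def2-SVP, in electronic energy, moves the barrier, counted from the reactant at its lowest located minimum, by 0.4 kcal/mol: the two values count as about the same. Going from the gas phase to the SMD (solvation model based on density) continuum model of toluene at B3LYP-D3(BJ)/def2-SVP, in electronic energy, moves the barrier, counted from the reactant at its lowest located minimum, by 0.1 kcal/mol: the two values count as about the same. And the two ends of the step? The step comes with a reaction energy of 2.5 kcal/mol at B3LYP-D3(BJ)/def2-SVP in the gas phase, in electronic energy with zero-point energy, between the reactant and the product, each at its lowest located minimum.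

What motion carries the hydrogen across? The saddle point has a single imaginary frequency of 1762i cm-1. The path has a single stage. Within that motion, H4-N2 makes up 53% of the stretching of the two forming and breaking bonds in the imaginary mode, and H4-C4 makes up 47% of the stretching of the two forming and breaking bonds in the imaginary mode.

Now the distances. H4 begins on C4, with H4-C4 measuring 1.10 Å at the reactant end of the path. The optimised saddle point has H4-C4 measuring 1.39 Å at the transition state. The forecast of 1.40 Å for H4-C4 came out 0.01 Å too long, which counts as a hit. The same structure has H4-N2 measuring 1.32 Å. The forecast of 1.30 Å for H4-N2 came out 0.02 Å too short, which counts as a hit. The path ends with H4-N2 measuring 1.02 Å at the product end of the path.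

Now the charges and bond orders: the charges are IAO charges and the bond orders are of Wiberg's kind, in the IAO basis. What does the migrating atom carry? Its charge goes from 0.15 e on H4 at the reactant end of the path to 0.21 e on H4 at the transition state. Along the chain, the saddle point shows C4-C1 with a bond order of 1.30 and C5-C3 with a bond order of 1.30. Beside them stand C1-C5 with a bond order of 1.47 and C3-N2 with a bond order of 1.51. For the hydrogen itself there are H4-N2 with a bond order of 0.44 and H4-C4 with a bond order of 0.45. How far has each come? H4-N2 has covered 50% of the way to its product bond order, and H4-C4 has covered 53% of the way to its product bond order. On average the two forming and breaking bonds stand at 51% of their change in bond order, with a synchronicity of 0.97 at the transition state. The blind forecast that the transition state would be central holds: the saddle point is central.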